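The forecaster thought first of the ring that carries the chlorine in this reaction: `n1cc[c:8]([Cl:2])nc1N[C@H](Cn1ccc(-c2ccc(C#N)c(c2)Cl)n1)C.c1cc(cc[c:6]1[O-:9])F>>c1(ccc(C#N)c(Cl)c1)-c1ccn(n1)C[C@@H](Nc1ncc[c:8]([O:9][c:6]2ccc(F)cc2)n1)C.[Cl-:2]`. The change drawn is an attack of an anion at a halogen-bearing aromatic carbon. As drawn, C8-O9 forms and C8-Cl2 breaks, while O9 keeps its bond to C6 of the fluorinated ring. The substrate carries a second chlorine on its benzene ring beside the cyano group, and the drawing leaves that one in place.

The forecaster reasoned that C8 lies next to one ring nitrogen and para to the other. It expected the negative charge to spread onto both nitrogens. The forecaster argued that the amino group on the carbon between the ring nitrogens would donate electrons into the ring and make C8 less electrophilic. It judged the phenoxide a modest nucleophile with a delocalised charge, and it thought the para fluorine would change little. The partners were expected to be strongly bound in the gas phase, and reorganising them in part to reach C8 should cost additional free energy. Against that, the anion was thought to remain a forceful nucleophile in the gas phase, and the ring should stabilise the charge well. The forecaster guessed a figure for the barrier from this balance. For the transition state it expected C8-O9 to be well formed but clearly longer than in the product. The forecaster reasoned that C8-Cl2 would be stretched, because chloride should depart readily once the oxygen had committed and the ring carried the charge.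

The source of both energies and geometries is the neural network potential OrbMol v2. Barriers count from the two partners' complex, in gas-phase free energy (298 K, 1 atm, low modes treated after Grimme). The step carries a -30.5 kcal/mol reaction energy, between the minima at either end, the products lying together as one complex. For the climb, the computation shows a barrier of 10.3 kcal/mol. The blind forecast of 15.0 kcal/mol for the barrier ended up 4.7 kcal/mol too high. The start is one located arrangement of the partners, in one conformer, which need not be the lowest.

Geometry and bonding come next. GFN2-xTB supplied both the charges and the Wiberg bond orders. The carbon-oxygen bond appears with a C8-O9 length of 1.35 Å at the product end and C8-O9 at 1.86 Å at the transition state. The forecast of 1.87 Å for C8-O9 ended up 0.01 Å too long. On the oxygen atom, the optimised saddle point shows a C8-O9 bond order of 0.43 and a C6-O9 bond order of 1.25. Between the two partners, the 4-fluorophenoxide has given up electron density at the saddle point, and the substrate has taken up electron density at the saddle point. The bond to chlorine has a C8-Cl2 bond order of 0.87 at the saddle point. Its two lengths are C8-Cl2 at 1.75 Å at the reactant end of the path and C8-Cl2 at 1.80 Å in the transition state. The guess of 2.02 Å for C8-Cl2 was 0.22 Å too long. The potential mimics ωB97M-V in def2-TZVPD. The energy of the saddle point was lowered by three tenths of a kcal/mol, a correction fitted to DFT on like steps.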